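I start with the drawing: `CO/[CH:1]=[CH:5]/[CH:8]=[CH2:4].O=C[C:7](F)=[CH2:2]>>CO[C@@H:1]1[CH:5]=[CH:8][CH2:4][CH2:2][C@@:7]1(F)C=O`. C1 carries a methoxy group. C7 carries a fluorine and a formyl group. C2 and C4 are methylene ends. C5 and C8 link C1 to C4. C4-C2 forms and C1-C7 forms, so the product has a six-membered ring. C5-C1 drops to a single bond, C4-C8 drops to a single bond and C2-C7 drops to a single bond. C8-C5 rises to a double bond.

As drawn, from left to right, this step is a Diels-Alder reaction.

What should that cost? From the structures one would expect the methoxy group on C1 and the formyl group on C7 to polarise the saddle point and ease the barrier. The forecaster reasoned that the bond from C1 to C7 would add cost at the saddle point and in the product, since C7 would become a quaternary centre. The forecaster argued that two pi bonds would become two sigma bonds, so the step should run downhill.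

I need a number now. What follows is electronic energy at ωB97M-V/def2-TZVP on geometries from B3LYP-D3(BJ)/def2-SVP in the gas phase, with each barrier counted from the separated molecules, wherever nothing else is named. This step's numbers are for its exo transition state, which lies above the endo one. The calculation lands on a barrier of 17.1 kcal/mol at ωB97M-V/def2-TZVP//B3LYP-D3(BJ)/def2-SVP in the gas phase, in electronic energy, above the separated molecules. For the height of this climb, the blind forecast of 15.0 kcal/mol for the barrier in electronic energy above the separated molecules at ωB97M-V/def2-TZVP//B3LYP-D3(BJ)/def2-SVP in the gas phase came out 2.1 kcal/mol too low.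

I commit to that saddle point and change the kind of energy. Zero-point energy comes first, and I write down a barrier of 18.8 kcal/mol at ωB97M-V/def2-TZVP//B3LYP-D3(BJ)/def2-SVP in the gas phase, in electronic energy with zero-point energy, above the separated molecules.

The enthalpy of activation is the heat content of the saddle point minus that of the separated molecules, with zero-point and thermal motion counted in. Here I get a barrier of 18.2 kcal/mol at ωB97M-V/def2-TZVP//B3LYP-D3(BJ)/def2-SVP in the gas phase, in enthalpy, above the separated molecules.

Free energy comes next, and I note a barrier of 31.5 kcal/mol at ωB97M-V/def2-TZVP//B3LYP-D3(BJ)/def2-SVP in the gas phase, in free energy (harmonic, 1 atm), above the separated molecules. The Grimme treatment of the low modes is my next switch, and it gives a barrier of 32.3 kcal/mol at ωB97M-V/def2-TZVP//B3LYP-D3(BJ)/def2-SVP in the gas phase, in free energy (low modes after Grimme, 1 atm), above the separated molecules. Now the standard state: I land on a barrier of 29.6 kcal/mol at ωB97M-V/def2-TZVP//B3LYP-D3(BJ)/def2-SVP in the gas phase, in free energy (harmonic, 1 M), above the separated molecules. The last entry of this row is a barrier of 30.4 kcal/mol at ωB97M-V/def2-TZVP//B3LYP-D3(BJ)/def2-SVP in the gas phase, in free energy (low modes after Grimme, 1 M), above the separated molecules.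

Now I freeze the structures and swap the method. Keeping the structures of the saddle point and of the minima on both sides as B3LYP-D3(BJ)/def2-SVP gave them, the barrier in electronic energy above the separated molecules in the gas phase is 8.7 kcal/mol at B3LYP-D3(BJ)/def2-SVP, 8.0 kcal/mol at B3LYP-D3(BJ)/6-31G(d), 12.6 kcal/mol at M06-2X/6-31G(d), 14.9 kcal/mol at ωB97X-D/6-311+G(d,p) and 17.1 kcal/mol at ωB97M-V/def2-TZVP.

I check the shifts one at a time. From B3LYP-D3(BJ)/def2-SVP to B3LYP-D3(BJ)/6-31G(d)//B3LYP-D3(BJ)/def2-SVP the barrier, counted from the separated molecules, moves by 0.7 kcal/mol: the two values count as about the same; both barriers are in electronic energy in the gas phase. On to the next method: from B3LYP-D3(BJ)/def2-SVP to M06-2X/6-31G(d)//B3LYP-D3(BJ)/def2-SVP the barrier, counted from the separated molecules, rises by 3.9 kcal/mol; both barriers are in electronic energy in the gas phase. I take the third: from B3LYP-D3(BJ)/def2-SVP to ωB97X-D/6-311+G(d,p)//B3LYP-D3(BJ)/def2-SVP the barrier, counted from the separated molecules, rises by 6.2 kcal/mol; both barriers are in electronic energy in the gas phase.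

Where does the step lead? The path ends at a -39.4 kcal/mol reaction energy at ωB97M-V/def2-TZVP//B3LYP-D3(BJ)/def2-SVP in the gas phase, in electronic energy, between the minima at the two ends of the path. The geometry's own method shows a -34.3 kcal/mol reaction energy at B3LYP-D3(BJ)/def2-SVP in the gas phase, in electronic energy, between the minima at the two ends of the path. The separate molecules stand at a -42.0 kcal/mol reaction energy at ωB97M-V/def2-TZVP//B3LYP-D3(BJ)/def2-SVP in the gas phase, in electronic energy, between the separate, relaxed molecules of the two sides. On the energy of the whole step, the blind forecast of -37.0 kcal/mol for the reaction energy in electronic energy between the separate, relaxed molecules of the two sides at ωB97M-V/def2-TZVP//B3LYP-D3(BJ)/def2-SVP in the gas phase came out 5.0 kcal/mol too high.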